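Notes to self, reading the groups straight off `C/[CH:4]=[N+:3](/C)[O-:7].C[C:6](C)=[N:2]C(F)(F)F>>C[C@@H:4]1[N:3](C)[O:7][N:2](C(F)(F)F)[C:6]1(C)C`. On the nitrone, C4 carries a methyl group and one hydrogen, and its neighbour N3 carries a methyl group and O7, with the positive formal charge on N3 and the negative one on O7. On the imine, C6 carries two methyl groups, and its neighbour N2 carries the trifluoromethyl group. As drawn, from left to right, this step is a 1,3-dipolar cycloaddition of a nitrone to an imine. This way round is one of two ways in which these two partners could add; calculation alone does not settle which way such partners take in an experiment. The nitrone brings the chain C4, N3, O7, with C4-N3 drawn double. The imine brings C6-N2, also drawn double. Two bonds form: C4-C6 joins the nitrone carbon to the imine carbon, and O7-N2 joins the nitrone oxygen to the imine nitrogen. C4-N3 drops to a single bond, and C6-N2 drops to a single bond. At the saddle point the reacting atoms form a ring of five atoms, and the shape is exo. The product `C[C@@H:4]1[N:3](C)[O:7][N:2](C(F)(F)F)[C:6]1(C)C` holds a new five-membered ring with O7 between N3 and N2, and both formal charges are gone. C4 now bears C6 beside its methyl group and hydrogen, C6 bears C4 beside its two methyl groups, and N2 bears O7 beside its trifluoromethyl group. The two barriers are taken from the separated molecules; one level serves throughout, B3LYP-D3(BJ)/def2-SVP, for geometries and harmonic frequencies too; free energies are for ideal gases at 1 atm each, 298.15 K; in this class two molecules meet at the saddle point. Three terms lead from the electronic barrier to the free energy of activation: zero-point energy, thermal enthalpy, and minus the temperature times the entropy, each as a change. This step's barrier: 20.6 kcal/mol in electronic energy, 38.0 kcal/mol in free energy; the correction is +17.4 kcal/mol. The entropy term alone comes to +16.3 kcal/mol: at the saddle point two molecules move as one unit, and free motion has turned into vibration. 65 steps counted for the class: a median correction of +15.0 kcal/mol, four in five between +14.4 kcal/mol and +15.8 kcal/mol; this step's correction lies over that range. Once 15.0 kcal/mol was added, the electronic barrier came within the margin, 0.8 kcal/mol, of the barrier in free energy in at least four of five counted steps; estimate a further step likewise. Here: 35.6 kcal/mol by the sum, 38.0 kcal/mol by the calculation: 2.4 kcal/mol apart, outside the margin.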